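Student: How high is the barrier for this rearrangement, and what does it come to when other levels are applied to the same optimised structures?

Tutor: Begin with the bonds. In `c1ccc(O[C:2]([CH2:7][O:5][CH:3]=[CH2:1])=[CH2:8])cc1` one new bond has to be made, C1-C8, which forms between the two methylene ends of the chain. One bond has to go, O5-C7, which breaks between the ether oxygen and its methylene carbon. The four bonds in between change their order. C3-O5 rises to a double bond and C7-C2 rises to a double bond. C1-C3 drops to a single bond and C2-C8 drops to a single bond. Follow the atoms round and you get C1, C3, O5, C7, C2, C8 and back to C1. At the saddle point these reacting atoms form a ring of six atoms, and its shape in the calculation is a boat. The phenoxy group stays on C2 throughout and takes no part in the bond changes. What comes out is the aldehyde `c1ccc(O[C:2](=[CH2:7])[CH2:8][CH2:1][CH:3]=[O:5])cc1`.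

The structures tell you which bonds change. They give no energy. What does it cost to reach that ring, and what does each level say of the cost? Before any energy, the convention: barriers are counted from the reactant at its lowest located minimum; unless something else is named they are given in electronic energy, in the gas phase, at B3LYP-D3(BJ)/def2-SVP.

For the geometry's own level the optimised structures yield a barrier of 32.7 kcal/mol in electronic energy above the reactant at its lowest located minimum at B3LYP-D3(BJ)/def2-SVP in the gas phase. The other levels take over the same set of optimised structures unchanged. Leaving out the dispersion term gives a barrier of 35.8 kcal/mol in electronic energy above the reactant at its lowest located minimum at B3LYP/def2-SVP//B3LYP-D3(BJ)/def2-SVP in the gas phase. Next comes a barrier of 34.2 kcal/mol in electronic energy above the reactant at its lowest located minimum at PBE0-D3(BJ)/def2-TZVP//B3LYP-D3(BJ)/def2-SVP in the gas phase. After it the calculation produces a barrier of 38.8 kcal/mol in electronic energy above the reactant at its lowest located minimum at M06-2X/6-311+G(d,p)//B3LYP-D3(BJ)/def2-SVP in the gas phase. The remaining level returns a barrier of 40.1 kcal/mol in electronic energy above the reactant at its lowest located minimum at ωB97X-D/def2-SVP//B3LYP-D3(BJ)/def2-SVP in the gas phase.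

What of the energy of the whole step, from ether to aldehyde? The geometry's own level has a -19.3 kcal/mol reaction energy in electronic energy between the separate, relaxed molecules of the two sides at B3LYP-D3(BJ)/def2-SVP in the gas phase. Taking the dispersion term away leaves a -17.1 kcal/mol reaction energy in electronic energy between the separate, relaxed molecules of the two sides at B3LYP/def2-SVP//B3LYP-D3(BJ)/def2-SVP in the gas phase. Then there is a -19.0 kcal/mol reaction energy in electronic energy between the separate, relaxed molecules of the two sides at PBE0-D3(BJ)/def2-TZVP//B3LYP-D3(BJ)/def2-SVP in the gas phase. After that stands a -17.8 kcal/mol reaction energy in electronic energy between the separate, relaxed molecules of the two sides at M06-2X/6-311+G(d,p)//B3LYP-D3(BJ)/def2-SVP in the gas phase. The list closes with a -20.4 kcal/mol reaction energy in electronic energy between the separate, relaxed molecules of the two sides at ωB97X-D/def2-SVP//B3LYP-D3(BJ)/def2-SVP in the gas phase.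

Now the shifts of the barrier, in the same order of levels. For the dispersion term, at B3LYP-D3(BJ)/def2-SVP, in electronic energy, the D3(BJ) dispersion term lowers the barrier, counted from the reactant at its lowest located minimum, by 3.1 kcal/mol. Set against B3LYP-D3(BJ)/def2-SVP, PBE0-D3(BJ)/def2-TZVP//B3LYP-D3(BJ)/def2-SVP raises the barrier, counted from the reactant at its lowest located minimum, by 1.5 kcal/mol, both in electronic energy in the gas phase. Set against B3LYP-D3(BJ)/def2-SVP, M06-2X/6-311+G(d,p)//B3LYP-D3(BJ)/def2-SVP raises the barrier, counted from the reactant at its lowest located minimum, by 6.1 kcal/mol, both in electronic energy in the gas phase. Set against B3LYP-D3(BJ)/def2-SVP, ωB97X-D/def2-SVP//B3LYP-D3(BJ)/def2-SVP raises the barrier, counted from the reactant at its lowest located minimum, by 7.4 kcal/mol, both in electronic energy in the gas phase.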